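`COB(OC)[C@@H]1C[C@@H:7]2[C:4](=O)[O:3][C@H:6]1[CH:1]=[CH:2]2`

Let us look at the drawing before anything else. C6 holds the ring oxygen O3, and C7 holds the carbonyl carbon C4. The ring carbon next to C6 carries the dimethoxyboryl group, and the ring methylene stands next to C7. The double bond C1-C2 joins these two ends on the other side, with C1 on C6 and C2 on C7. We write the step out as `COB(OC)[C@@H]1C[C@@H:7]2[C:4](=O)[O:3][C@H:6]1[CH:1]=[CH:2]2>>O=[C:4]=[O:3].COB(OC)[C@@H]1C[CH:7]=[CH:2][CH:1]=[CH:6]1`.

As drawn, from left to right, this step is a retro-Diels-Alder loss of carbon dioxide from the bicyclic adduct of a 2-pyrone and an alkene.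

Two bonds break, C7-C4 and C6-O3. C7-C2 and C1-C6 each rise to a double bond, C2-C1 drops to a single bond, and O3-C4 rises to a double bond. From the structures one would expect the boron-bearing carbon to stay a spectator. The forecaster reasoned that the climb would come from two sigma bonds lengthening together and from the carbonyl carbon rehybridizing. It expected the stability of carbon dioxide to ease that climb. The forecaster expected the products to lie below the reactant, since carbon dioxide would gain a second strong carbon-oxygen double bond and the ring would gain a conjugated diene.

To put energies on the board, we agree on this: barriers are counted from the reactant at its lowest located minimum; unless something else is named they are given in electronic energy, in the gas phase, at ωB97M-V/def2-TZVP//B3LYP-D3(BJ)/def2-SVP. For the climb, the calculation arrives at a barrier in electronic energy above the reactant at its lowest located minimum at ωB97M-V/def2-TZVP//B3LYP-D3(BJ)/def2-SVP in the gas phase that comes to 38.0 kcal/mol. The blind forecast of 32.0 kcal/mol for the barrier in electronic energy above the reactant at its lowest located minimum at ωB97M-V/def2-TZVP//B3LYP-D3(BJ)/def2-SVP in the gas phase lies 6.0 kcal/mol under the calculated value.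

Now the starting point of the count. The path has a starting point of its own. Counting from there, we write a barrier in electronic energy above the minimum at the reactant end of the path at ωB97M-V/def2-TZVP//B3LYP-D3(BJ)/def2-SVP in the gas phase that comes to 38.1 kcal/mol.

Next comes the level of theory. Keeping the structures of the saddle point and of the minima on both sides as B3LYP-D3(BJ)/def2-SVP gave them, the barrier in electronic energy above the reactant at its lowest located minimum in the gas phase is 30.7 kcal/mol at B3LYP-D3(BJ)/def2-SVP, 32.1 kcal/mol at B3LYP/6-31G(d), 29.2 kcal/mol at B3LYP-D3(BJ)/def2-TZVP, 35.9 kcal/mol at PBE0-D3(BJ)/def2-SVP and 38.0 kcal/mol at ωB97M-V/def2-TZVP. We take the shifts one at a time. Going from B3LYP-D3(BJ)/def2-SVP to B3LYP/6-31G(d)//B3LYP-D3(BJ)/def2-SVP, in electronic energy in the gas phase, raises the barrier, counted from the reactant at its lowest located minimum, by 1.4 kcal/mol. Going from B3LYP-D3(BJ)/def2-SVP to B3LYP-D3(BJ)/def2-TZVP//B3LYP-D3(BJ)/def2-SVP, in electronic energy in the gas phase, lowers the barrier, counted from the reactant at its lowest located minimum, by 1.5 kcal/mol. Going from B3LYP-D3(BJ)/def2-SVP to PBE0-D3(BJ)/def2-SVP//B3LYP-D3(BJ)/def2-SVP, in electronic energy in the gas phase, raises the barrier, counted from the reactant at its lowest located minimum, by 5.2 kcal/mol.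

Where does the step lead? We write down a reaction energy of -9.4 kcal/mol in electronic energy between the minima at the two ends of the path at B3LYP-D3(BJ)/def2-SVP in the gas phase. We add a reaction energy of -6.0 kcal/mol in electronic energy between the minima at the two ends of the path at ωB97M-V/def2-TZVP//B3LYP-D3(BJ)/def2-SVP in the gas phase. We close on a reaction energy of -0.9 kcal/mol in electronic energy between the separate, relaxed molecules of the two sides at ωB97M-V/def2-TZVP//B3LYP-D3(BJ)/def2-SVP in the gas phase. The blind forecast of -15.0 kcal/mol for the reaction energy in electronic energy between the separate, relaxed molecules of the two sides at ωB97M-V/def2-TZVP//B3LYP-D3(BJ)/def2-SVP in the gas phase lies 14.1 kcal/mol under the calculated value.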